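Two species, one substitution. The forecaster thought at once of a backside attack at a primary carbon. I follow that line before I look at any number.

What the drawing says: partner A is `CC(C)[O-:6]`, which bears O6, and partner B is `C[CH2:5][Br:2]`, which bears Br2 and C5. O6 carries the formal negative charge. C5 is a methylene carbon bonded to a methyl group and to Br2. O6-C5 forms. C5-Br2 breaks. The products are the ether `CCOC(C)C` and bromide.

Now the forecast. The forecaster reasoned that the approach to a primary carbon would be open. It thought that the methyl group on C5 would add some hindrance. The forecaster judged the anion to be a strong nucleophile with its charge concentrated on oxygen, and it thought that the two methyl groups next to the oxygen would make the approach somewhat harder. Bromide was thought to be a good leaving group that would take up the growing negative charge. The forecaster argued that a polar medium would stabilise the localised charge of the starting complex, so the climb should cost something extra. The forecaster concluded that the barrier should lie somewhat above that of a methyl substrate.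

On geometry, the forecaster reasoned that a strong nucleophile would leave the breaking bond only moderately stretched. It expected the forming bond to be still long. The forecaster pictured the bond orders of the two changing bonds as roughly balanced, and it guessed a central transition state.

I commit to that and move to the calculation. Geometry comes before energy. I start with the bond to oxygen. The optimised saddle point has O6-C5 measuring 2.36 Å at the transition state, against O6-C5 measuring 1.42 Å at the product end of the path. On that distance, the blind forecast of 2.10 Å for O6-C5 at the transition state was 0.26 Å too short.

Next the bond to bromine. The path begins with C5-Br2 measuring 2.00 Å at the reactant end of the path, and the saddle point shows C5-Br2 measuring 2.31 Å at the transition state. The forecast of 2.32 Å for C5-Br2 was 0.01 Å too long, which counts as a hit.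

Is this a true saddle point? It carries a single imaginary frequency of 372i cm-1. In that motion, of the stretching of the two forming and breaking bonds in the imaginary mode, O6-C5 makes up 58%.

How far have the bonds come? I need a convention: bond orders are Wiberg bond orders in the IAO basis and charges are IAO charges, at B3LYP-D3(BJ)/ma-def2-SVP (with p functions on hydrogen). With it I find a bond order of 0.22 for O6-C5 at the transition state and a bond order of 0.62 for C5-Br2. The two bond orders are less balanced than the forecaster pictured. In terms of progress, on average the two forming and breaking bonds stand at 27% of their change in bond order.

I check the charges, each atom against its own start. Bromine goes from -0.18 e on Br2 at the reactant end of the path to -0.51 e on Br2 at the transition state. Oxygen goes from -0.97 e on O6 at the reactant end of the path to -0.86 e on O6 at the transition state. Between the fragments, partner A has given up 0.19 e of charge at the transition state.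

That brings me to the place of the saddle point on the path: the blind forecast that the transition state would be central does not hold: the transition state is early.

Only the energy is left. One convention to fix: unless something else is named, an energy here is an electronic energy at ωB97M-V/def2-TZVP on geometries from B3LYP-D3(BJ)/ma-def2-SVP (with p functions on hydrogen) in a conductor-like polarizable continuum model of acetonitrile, and a barrier is counted from the complex of the two partners; the geometries were optimised in that medium too. The end of the path comes with a reaction energy in electronic energy between the minima at the two ends of the path at ωB97M-V/def2-TZVP//B3LYP-D3(BJ)/ma-def2-SVP (with p functions on hydrogen) in a conductor-like polarizable continuum model of acetonitrile that comes to -51.7 kcal/mol. The climb itself comes out as an 8.9 kcal/mol barrier in electronic energy above the complex of the two partners at ωB97M-V/def2-TZVP//B3LYP-D3(BJ)/ma-def2-SVP (with p functions on hydrogen) in a conductor-like polarizable continuum model of acetonitrile. For this height, the blind forecast of 16.0 kcal/mol for the barrier in electronic energy above the complex of the two partners at ωB97M-V/def2-TZVP//B3LYP-D3(BJ)/ma-def2-SVP (with p functions on hydrogen) in a conductor-like polarizable continuum model of acetonitrile was 7.1 kcal/mol too high.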